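Dimethylcarbamoyl member: `CN(C)C(=O)[C@H:7]1[CH2:2][C:3](=O)[O:8]1>>CN(C)C(=O)[CH:7]=[CH2:2].O=[C:3]=[O:8]`. 4-pyridyl member: `O=[C:3]1[CH2:2][C@H:7](c2ccncc2)[O:8]1>>O=[C:3]=[O:8].c1cc([CH:7]=[CH2:2])ccn1`.

The pair shown is made of two reactions of a single class: from left to right as drawn, a loss of carbon dioxide from a beta-lactone ([2+2] cycloreversion to an alkene) each time.

The single change between the dimethylcarbamoyl member and the 4-pyridyl member is the group on C7, named by the members themselves. The dimethylcarbamoyl group is attached through its carbonyl carbon, and the nitrogen on that carbon bears two methyl groups. The 4-pyridyl group is a six-membered ring with one nitrogen, attached through the carbon opposite that nitrogen.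

Left-hand side of each reaction: one molecule, a four-membered lactone ring with one substituent. Right-hand side of each: two molecules, carbon dioxide and an alkene that carries the group.

Bond changes, the same in both members: C2-C3 breaks and C7-O8 breaks, and that opens the ring. C2-C7 rises to a double bond, which is the alkene. O8-C3 rises to a double bond, which belongs to the carbon dioxide.

Where the group sits: directly on C7, an atom whose bonds change, on both sides. On the left it is two bonds from C2 and from O8, and three from C3. On the right it stands on the alkene carbon next to C2, and the carbon dioxide carries none of it.

Lower means more negative or less positive, and a lower member is named only where the two differ by more than 1.0 kcal/mol; one definition serves both members: right-hand side less left-hand side, taken between the separate, relaxed molecules of the two sides; only the medium changes; the reaction energies stay electronic and at B3LYP-D3(BJ)/def2-SVP; the four numbers rest on the structures optimised in the gas phase.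

Taken in the gas phase, the reaction energy is -9.4 kcal/mol in the dimethylcarbamoyl member's case and -11.8 kcal/mol in the 4-pyridyl member's; the difference comes to 2.4 kcal/mol, and the lower value belongs to the 4-pyridyl member.

In a conductor-like polarizable continuum model of acetonitrile the dimethylcarbamoyl member shows a reaction energy of -8.4 kcal/mol, the 4-pyridyl member one of -9.1 kcal/mol: too close to call, the difference being 0.7 kcal/mol.

The difference, the 4-pyridyl member's reaction energy less the dimethylcarbamoyl member's, is itself a reaction energy: that of a formal exchange, the 4-pyridyl member's reaction run forwards and the dimethylcarbamoyl member's run backwards.

From the gas phase to the conductor-like model of acetonitrile, +1.0 kcal/mol is the shift of the dimethylcarbamoyl member's reaction energy and +2.7 kcal/mol that of the 4-pyridyl member's; the difference between the two changes by 1.7 kcal/mol, from -2.4 kcal/mol to -0.7 kcal/mol.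

Within the class (196 counted pairs from 106 reactions), a pair's difference changes by a median of 0.6 kcal/mol, against 2.7 kcal/mol for a reaction energy alone, both as sizes; in eight pairs out of ten the change is 1.0 kcal/mol or less; ranking is possible in the gas phase for 140 pairs: in the conductor-like model of acetonitrile the ranking comes out the same in 120, opposite in none, too close to call in 20; this pair was itself counted.

For a pair of the class that was not counted, the difference in the conductor-like model of acetonitrile can be put equal to the one in the gas phase, a rule that is off by 1.0 kcal/mol or less eight times out of ten; the ranking is kept in 120 of 140 ranked pairs; for a single reaction energy the median shift is 2.7 kcal/mol, two times the difference's 0.6 kcal/mol or more; the accuracy of the continuum model is not what these counts test.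

Carried over unchanged, this pair's difference would be off by 1.7 kcal/mol, outside the 1.0 kcal/mol allowed; the 4-pyridyl member lies lower in the gas phase, while in the conductor-like model of acetonitrile no lower member can be named.

How often such an estimate holds was counted on some computed cases of the class; for further cases it may hold less often.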